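Take `Fc1ccc([C:4]#[N+:9][O-:6])cc1.c1csc([C:7]#[CH:1])c1>>Fc1ccc(-[c:4]2[n:9][o:6][cH:1][c:7]2-c2cccs2)cc1` as drawn. What stands on the reacting atoms? C4 bears a fluorophenyl ring and is bonded to N9, which carries O6; C7 bears a thiophene ring, and C1 is the terminal alkyne carbon with its hydrogen. Two bonds must form, C4-C7 and O6-C1, and they close a ring of five atoms.

The step drawn here, read from left to right, is a 1,3-dipolar cycloaddition of a nitrile oxide to an alkyne.

What should the climb cost? The forecaster reasoned that the terminal carbon C1 would rather bond to C4. It expected the thienyl group next to C4 to add a further cost. The fluorophenyl group should leave the reactivity of the dipole almost untouched. Conjugation of the thiophene ring with the alkyne should lower the climb slightly. Its conjugation with the forming ring should raise it slightly.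

And what of the far end of the path? The forecaster reasoned that two new sigma bonds and a new heterocycle should more than repay the lost triple bonds. It expected lost conjugation of the fluoroaryl ring to erode part of that gain. The neighbouring aryl and thienyl groups should also twist out of plane and erode more of it.

Which barrier is meant, then? Here the level is ωB97M-V/def2-TZVP//B3LYP-D3(BJ)/def2-SVP in the gas phase, energies are told in electronic energy and a barrier is measured from the separated molecules, save where something else is named. The calculation arrives at a 14.1 kcal/mol barrier in electronic energy above the separated molecules at ωB97M-V/def2-TZVP//B3LYP-D3(BJ)/def2-SVP in the gas phase. The blind forecast of 14.0 kcal/mol for the barrier in electronic energy above the separated molecules at ωB97M-V/def2-TZVP//B3LYP-D3(BJ)/def2-SVP in the gas phase lies 0.1 kcal/mol under the calculated value and counts as a hit.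

Can that bare number stand for the molecule in motion? Zero-point energy is the vibrational energy that a molecule keeps even in its lowest state. Adding it leaves a 14.6 kcal/mol barrier in electronic energy with zero-point energy above the separated molecules at ωB97M-V/def2-TZVP//B3LYP-D3(BJ)/def2-SVP in the gas phase. Enthalpy brings a 14.3 kcal/mol barrier in enthalpy above the separated molecules at ωB97M-V/def2-TZVP//B3LYP-D3(BJ)/def2-SVP in the gas phase.

What happens once free energy is asked for? The count comes to a 26.8 kcal/mol barrier in free energy (harmonic, 1 atm) above the separated molecules at ωB97M-V/def2-TZVP//B3LYP-D3(BJ)/def2-SVP in the gas phase. Treating the low modes separately gives a 28.1 kcal/mol barrier in free energy (low modes after Grimme, 1 atm) above the separated molecules at ωB97M-V/def2-TZVP//B3LYP-D3(BJ)/def2-SVP in the gas phase. Does the standard state matter? The harmonic count then stands at a 24.9 kcal/mol barrier in free energy (harmonic, 1 M) above the separated molecules at ωB97M-V/def2-TZVP//B3LYP-D3(BJ)/def2-SVP in the gas phase. The Grimme count stands at a 26.2 kcal/mol barrier in free energy (low modes after Grimme, 1 M) above the separated molecules at ωB97M-V/def2-TZVP//B3LYP-D3(BJ)/def2-SVP in the gas phase.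

Where does the step lead? The calculation reaches a reaction energy that comes to -82.7 kcal/mol in electronic energy between the separate, relaxed molecules of the two sides at ωB97M-V/def2-TZVP//B3LYP-D3(BJ)/def2-SVP in the gas phase. The blind forecast of -62.0 kcal/mol for the reaction energy in electronic energy between the separate, relaxed molecules of the two sides at ωB97M-V/def2-TZVP//B3LYP-D3(BJ)/def2-SVP in the gas phase lies 20.7 kcal/mol over the calculated value. The path itself yields a reaction energy that comes to -75.6 kcal/mol in electronic energy between the minima at the two ends of the path at ωB97M-V/def2-TZVP//B3LYP-D3(BJ)/def2-SVP in the gas phase. The same path also yields a reaction energy that comes to -68.9 kcal/mol in electronic energy between the minima at the two ends of the path at B3LYP-D3(BJ)/def2-SVP in the gas phase.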